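`[Rh+2:4]<-1<-2<-3<-4([O:6]C(=[O:5])C)(<-[c]5(C)[c]4(C)[c-]1(C)[c]3([c]52C)C)<-[n:1]1c(-c2[cH:3]cncc2)c(C)cnc1`

Begin with the organic partner, a pyrimidine that sits on rhodium through N1. The carbon beside N1 carries a pyridine ring, the next ring carbon carries a methyl group, and C3 of the pyridine ring lies beside the carbon that links the two rings. Follow this complex, with H3 on C3, to its metallacycle: `[Rh+2:4]<-1<-2<-3<-4([O:6]C(=[O:5])C)(<-[c]5(C)[c]4(C)[c-]1(C)[c]3([c]52C)C)<-[n:1]1c(-c2[cH:3]cncc2)c(C)cnc1>>[Rh+2:4]<-1<-2<-3<-45(<-[n:1]6c(-c7ccnc[c:3]75)c(cnc6)C)(<-[c-]5(C)[c]4(C)[c]3(C)[c]2(C)[c]15C)<-[O:6]=C(C)[OH:5]`. What are you looking at? The step is a metalation of an aromatic carbon by rhodium, with the proton passed to a bound carboxylate. Where do the numbers in this account come from? The origin of both energies and geometries is a neural network potential, OrbMol v2. Which bonds change? By the drawing, Rh4-C3 and H3-O5 form, and C3-H3 breaks. Now read the metal. Arrows mark ligand atoms that lend electrons to the metal, and neighbouring carbons with arrows are held side-on as one unit. At the start Rh4 holds pentamethylcyclopentadienyl and acetate. The acetate sits on Rh4 through O6, and O5 is its other oxygen. At the start C3 is within reach of Rh4, a contact that is not drawn. The end drawing holds a ring of five atoms: Rh4, N1, the two carbons that link the rings, and C3. Acetic acid stays on Rh4 through O6. The whole bears one positive charge, and no counterion was included.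

The forecaster saw the drawing, the type of step and a note on the start, and no number. The forecaster reasoned that, with C3 already leaning on the rhodium and O5 poised near H3, most of the cost of bringing the arene to the metal and opening the chelate had been paid, leaving a modest barrier from this minimum. The electron-rich ring on the metal, the forecaster judged, kept the cationic rhodium from being too starved while adding bulk, and the pyridine nitrogen made H3 fairly acidic, which helped the acetate take the proton and stabilised the developing metal-aryl bond. Against this stood the methyl group on the pyrimidine, which resisted the near-planar arrangement the metallacycle needed and clashed with the neighbouring ring hydrogen, adding a little strain at the transition state and at the end. For the whole step, the forecaster weighed a weak arene contact and a basic bound acetate against a strong metal-aryl bond and a neutral acetic acid held through its carbonyl oxygen. With charge less well localised after this swap in a gas-phase cation, and with a strained metallacycle, the forecaster settled on a step near thermoneutral and slightly downhill. The saddle point was pictured as fairly late in metal-carbon bonding, with the proton roughly shared.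

Now turn to the calculation. OrbMol v2 aims to copy ωB97M-V/def2-TZVPD; a small network trained at that level on like steps corrected its electronic energies. The electronic energies include no zero-point energy, while a hydrogen moves in this step. The measure is gas-phase electronic energy, from the starting minimum. The climb reaches a saddle point 7.4 kcal/mol above the start. The barrier comes from a single initial conformer. The barrier starts from the form with one free carboxylate arm, not from the chelate. For the barrier the guess stood at 9.0 kcal/mol, 1.6 kcal/mol too high. What of the end? The step ends 7.3 kcal/mol below its start. The guess of -2.0 kcal/mol for end minus start turned out 5.3 kcal/mol too high.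

How does the new contact to the metal develop? Rh4-C3 passes from 2.60 Å at the start to 2.21 Å at the saddle point and to 2.03 Å at the end. The forecast of 2.20 Å for Rh4-C3 in the transition structure ended up 0.01 Å too short. And the proton? C3-H3 runs from 1.09 Å at the start to 1.34 Å at the transition state. The guess of 1.34 Å for C3-H3 in the transition state met the computed value. At the transition state H3-O5 is 1.31 Å, at the end 0.98 Å. The angle C3-H3-O5 is 166° in the transition state. What about the other atoms on the metal? Rh4-O6 comes to 2.10 Å in the transition structure, against 2.04 Å at the start and 2.18 Å at the end. Rh4-N1 moves from 2.11 Å through 2.10 Å at the saddle to 2.09 Å. Which angles complete the picture for you? At the transition state the angle O6-Rh4-C3 comes to 101°. The angle N1-Rh4-C3 moves from 76° at the saddle to 78° at the end.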